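Both molecules are five-membered rings with one sulfur and four carbons, and the sulfur carries two oxygens. The fluoro member is `C[C@H:2]1[CH:1]=[C:5](F)[CH2:8][S:3]1(=O)=O` and the 4-methoxyphenyl member is `COc1ccc([C:5]2=[CH:1][C@H:2](C)[S:3](=O)(=O)[CH2:8]2)cc1`. In each, S3 is bonded to C2 and C8, C2 bears a methyl group, and the ring's one double bond lies between C1 and C5. The two differ only in the group on C5. That atom has no bond to sulfur. It stands next to C8, one of the two carbons that lose their bond to S3. C5 stays bonded to C1 and C8 and keeps its group throughout.

The step itself can be read off the drawing. C2-S3 breaks, C8-S3 breaks and sulfur dioxide leaves. C2-C1 rises to a double bond, C5-C8 rises to a double bond and C1-C5 drops to a single bond.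

What should the group on C5 do to the barrier? The forecaster reasoned that the aryl ring would donate into the four-carbon π system forming at the transition state. It thought this would stabilise the transition state more than the reactant. The forecaster thought the fluoro group would offer little help. The forecaster concluded that the 4-methoxyphenyl member would have the lower barrier and guessed a size for the gap.

Energies are given in electronic energy at ωB97M-V/def2-TZVP//B3LYP-D3(BJ)/def2-SVP in the gas phase, unless something else is named, and a barrier is counted from the reactant at its lowest located minimum. On the ranking of the two members, the blind forecast that the 4-methoxyphenyl member would have the lower barrier does not hold: the barrier in electronic energy above the reactant at its lowest located minimum at ωB97M-V/def2-TZVP//B3LYP-D3(BJ)/def2-SVP in the gas phase for the fluoro member, 36.2 kcal/mol, is lower than that for the 4-methoxyphenyl member, 38.6 kcal/mol. The blind forecast of 1.5 kcal/mol for the gap by which the 4-methoxyphenyl member would lie below the other, both barriers taken in electronic energy above the reactant at its lowest located minimum at ωB97M-V/def2-TZVP//B3LYP-D3(BJ)/def2-SVP in the gas phase, came out 3.9 kcal/mol too large. In the calculation, the barrier in electronic energy above the reactant at its lowest located minimum at ωB97M-V/def2-TZVP//B3LYP-D3(BJ)/def2-SVP in the gas phase of the 4-methoxyphenyl member lies 2.4 kcal/mol above that of the fluoro member.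

Now the two transition states, one bond at a time. The group on C5 stands next to C8. The bond to ask about next is C8-S3. C8-S3 at the transition state of the 4-methoxyphenyl member, 2.13 Å, is shorter than that bond at the transition state of the fluoro member, 2.24 Å. The other bond to sulfur is C2-S3, and C2-S3 at the transition state of the 4-methoxyphenyl member, 2.53 Å, is longer than that bond at the transition state of the fluoro member, 2.43 Å.

Lengths are one measure of these bonds, and bond orders are another. By bond order is meant the Wiberg bond order in the IAO basis, at B3LYP-D3(BJ)/def2-SVP. How far have the two breaking bonds come? The mean share of their change in bond order that the two breaking bonds have made at the transition state of the fluoro member, 55%, and that at the transition state of the 4-methoxyphenyl member, 55%, are about the same. Within the 4-methoxyphenyl member, C2-S3 is further along than C8-S3 at the transition state of the 4-methoxyphenyl member. As for how evenly the two bonds change, the synchronicity at the transition state of the fluoro member, 0.89, is larger than that at the transition state of the 4-methoxyphenyl member, 0.77. For the place of the saddle point along the path, the transition state is central in both members.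

For the end of the step, with sulfur dioxide gone, the calculation has it that the reaction energy in electronic energy between the separate, relaxed molecules of the two sides at ωB97M-V/def2-TZVP//B3LYP-D3(BJ)/def2-SVP in the gas phase for the fluoro member, 15.7 kcal/mol, is lower than that for the 4-methoxyphenyl member, 21.2 kcal/mol. Turning back to the barriers in the calculation, the barrier in electronic energy above the reactant at its lowest located minimum at B3LYP-D3(BJ)/def2-SVP in the gas phase for the 4-methoxyphenyl member, 24.0 kcal/mol, is higher than that for the fluoro member, 21.6 kcal/mol.

Does the barrier go along with the C2-S3 distance at the transition state?

In this pair the lower barrier in electronic energy above the reactant at its lowest located minimum at ωB97M-V/def2-TZVP//B3LYP-D3(BJ)/def2-SVP in the gas phase goes with the shorter C2-S3 distance at the transition state.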